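The reactant `C[C:1](C)=[C:7](N)/[N:6]=[CH:5]\N` is an open chain whose four reacting atoms run C1, C7, N6, C5. C1 carries two methyl groups and is drawn with a double bond to C7. C7 bears an amino group and is singly bonded to N6. N6 is drawn with a double bond to C5, and C5 holds a hydrogen and a second amino group. The product `C[C:1]1(C)[N:6]2[CH:5](N)[C:7]21N` has two three-membered rings that share the bond between C7 and N6. To get there, C7-C5 forms and C1-N6 forms. C7-C1 drops to a single bond, and C5-N6 drops to a single bond. The labelled reaction is `C[C:1](C)=[C:7](N)/[N:6]=[CH:5]\N>>C[C:1]1(C)[N:6]2[C:7]1(N)[CH:5]2N`. The reacting atoms make up a ring of four atoms at the transition state.

From the structures alone, the forecaster reasoned that the conjugation of the chain would be given up while two small rings are built. It thought that both effects would push the transition state toward the product side and would make the barrier very high. The forecaster argued that the amino groups would stabilise the reactant through donation into the chain, and that this would raise the price of pyramidalising the atoms that carry them. The forecaster pictured N6 with its lone pair reaching toward C1 as the earliest bonding contact. It expected C7-C5 to be completed only afterwards, since both of its carbons would have to pyramidalise strongly. By its final commitment the path would run in two stages.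

Before any energy is quoted, the conventions need stating: the level is B3LYP-D3(BJ)/def2-SVP in the gas phase and the energies are given in electronic energy, unless something else is named; a barrier is counted from the minimum at the reactant end of the path. For the bonding measures, bond orders are Wiberg bond orders in the IAO basis and charges are IAO charges.

The place to look at the opening of the stretch is the pair of distances across the chain, from C7 to C5 and from C1 to N6. There, 2% into the stretch of the path in which the bonds change, the electronic energy at B3LYP-D3(BJ)/def2-SVP in the gas phase stands at 38.6 kcal/mol above the minimum at the reactant end of the path; C7-C5 is 2.21 Å long (bond order 0.05), C1-N6 is 2.36 Å long (0.09).

The next question is where the top of the profile stands and what the two contacts are like at it. In the calculation, 59% into that stretch the energy stands at 77.7 kcal/mol; C7-C5 is 1.59 Å long (bond order 0.74), C1-N6 is 2.21 Å long (0.42). Taken as the height of the step, this is a barrier of 77.7 kcal/mol in electronic energy above the minimum at the reactant end of the path at B3LYP-D3(BJ)/def2-SVP in the gas phase. A single-point evaluation on the same geometries yields a barrier of 73.7 kcal/mol in electronic energy above the minimum at the reactant end of the path at ωB97M-V/def2-TZVP//B3LYP-D3(BJ)/def2-SVP in the gas phase. On the height, the blind forecast of 52.0 kcal/mol for the barrier in electronic energy above the minimum at the reactant end of the path at B3LYP-D3(BJ)/def2-SVP in the gas phase lies 25.7 kcal/mol under the calculated value.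

How do the two new bonds stand relative to one another at that point? At the transition state, C1-N6 is less advanced than C7-C5. The midpoints of the two changes can be located as well: C7-C5 is half changed at 44% of the stretch of the path in which the bonds change, and C1-N6 is half changed at 63% of that stretch. Now the sequence. The blind forecast that C1-N6 would change before C7-C5 along the path does not hold: along the path C1-N6 lags behind C7-C5.

As to the location of the saddle point, the forecast that the transition state would be late holds: judged by how far the bond changes have come, the transition state is late.

What remains is the product end of the stretch, where both closures can be inspected once more along with the energy. Here 99% into the stretch of the path in which the bonds change, the electronic energy at B3LYP-D3(BJ)/def2-SVP in the gas phase stands at 59.6 kcal/mol above the minimum at the reactant end of the path; C7-C5 is 1.47 Å long (bond order 0.93), C1-N6 is 1.70 Å long (0.81).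

The blind forecast that the path would run in two stages does not hold: the path runs in one stage.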